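`O[CH3:7].[H]/N=[CH:6]\[O:2]N`

Bonds to track, by label: C7-C6, O2-H7, C7-H7 and C6-O2, in `O[CH3:7].[H]/N=[CH:6]\[O:2]N>>[H]/N=[CH:6]\[CH2:7]O.N[OH:2]`. This step is classed by the bonds that change in it: a carbon-carbon bond forms, a hydrogen-oxygen bond forms, a carbon-hydrogen bond breaks and a carbon-oxygen bond breaks; the other members are steps that start from two molecules, taken from a public data set and computed anew, that share this pattern. Of a structure only the changing bonds, and which of them have an atom in common, decide on membership; 10 non-hydrogen atoms is the largest member's size.

One molecule is methanol. Its carbon is C7, and C7 bears the hydroxyl group, H7 and two further hydrogens. The other molecule is an open chain of four heavy atoms. At one end stands an imine nitrogen with its own hydrogen, double-bonded to C6. C6 bears one hydrogen and is singly bonded to O2, and O2 links C6 to the amino nitrogen at the other end. Both molecules are neutral as drawn.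

Two bonds break: C7-H7 in methanol and C6-O2 in the chain. Two bonds form: C7-C6 joins the two carbons, and O2-H7 puts the methanol hydrogen on the oxygen of the chain. At the saddle point C7, H7, O2 and C6 form a ring of four atoms. On the product side, C7 bears the hydroxyl group, two hydrogens and C6, and C6 bears its hydrogen, the imine nitrogen and C7: a two-carbon imine with a hydroxyl group on its methylene end. O2 bears the former H7 and the amino nitrogen, and that molecule is hydroxylamine.

In this class two molecules meet at the saddle point; its barriers here are measured from the separated molecules, at B3LYP-D3(BJ)/def2-SVP, on that level's own geometries and harmonic frequencies, each gas ideal at 1 atm, 298.15 K. To the electronic barrier are added the changes in zero-point energy and thermal enthalpy and the entropy term, which is minus the temperature times the change in entropy. This step has an electronic barrier of 74.0 kcal/mol; in free energy it stands at 82.7 kcal/mol: a correction of +8.7 kcal/mol. Taken alone the entropy term amounts to +12.3 kcal/mol; joining two freely moving molecules into one unit at the saddle point trades translation and rotation for vibration. Among 71 steps of this class the correction runs from +6.4 kcal/mol to +9.4 kcal/mol in four cases of five, with +8.2 kcal/mol as its median; the step told here lies inside that range. To estimate a further step of this class, add 8.2 kcal/mol to its electronic barrier and expect to be within 1.8 kcal/mol, as for at least four in five counted steps. Tried on this step: 74.0 kcal/mol and 8.2 kcal/mol add up to 82.2 kcal/mol; the calculation gives 82.7 kcal/mol: 0.5 kcal/mol off, inside the margin. On the same geometries the more reliable ωB97M-V/def2-TZVP gives this step an electronic barrier of 83.4 kcal/mol.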